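`C1CC1[C:9]#[N+:7][O-:8].COB(OC)[C:2]#[CH:5]`

We begin with a ring of five atoms, C9, N7, O8, C2 and C5, in the reaction on the board: `C1CC1[C:9]#[N+:7][O-:8].COB(OC)[C:2]#[CH:5]>>COB(OC)[c:2]1[o:8][n:7][c:9](C2CC2)[cH:5]1`. The step drawn here, read from left to right, is a 1,3-dipolar cycloaddition of a nitrile oxide to an alkyne. Let us walk round that ring on the left-hand side, where its atoms still belong to two molecules. In `[O-:8][N+:7]#[C:9]C1CC1`, C9 carries the cyclopropyl ring and is triply bonded to N7, and N7 is bonded to O8; N7 has the formal positive charge and O8 the formal negative one. In `[CH:5]#[C:2]B(OC)OC`, C2 and C5 are joined by a triple bond; C2 carries the boron with its two methoxy groups, and C5 carries the hydrogen. So the open ends of the two molecules are C9 and O8 on one side, C5 and C2 on the other. Two bonds form to close the ring: C9-C5 and O8-C2. On the right-hand side we read the ring atom by atom: O8 is joined to N7 and to C2, N7 to C9, C9 to C5, and C5 to C2. The boron stays on C2, the cyclopropyl ring stays on C9, and the hydrogen stays on C5, the one ring carbon that carries a hydrogen. No formal charge remains anywhere in the drawing.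

Now we can follow the path. Here the level is B3LYP-D3(BJ)/def2-SVP in the gas phase, energies are told in electronic energy and a barrier is measured from the complex of the two partners, save where something else is named. By bond order is meant the Wiberg bond order in the IAO basis.

Where on the path does the transition state lie? The transition state is reached at 21% of the stretch of the path in which the bonds change. The two pairs of atoms to watch are C9 and C5, and O8 and C2: once 21% of the stretch of the path in which the bonds change lies behind, the electronic energy at B3LYP-D3(BJ)/def2-SVP in the gas phase has come to 16.1 kcal/mol above the complex of the two partners; C9-C5 measures 2.14 Å (bond order 0.29), O8-C2 measures 2.51 Å (0.15).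

How high is the barrier? In the calculation we find a barrier that comes to 16.1 kcal/mol above the complex of the two partners, in electronic energy at B3LYP-D3(BJ)/def2-SVP in the gas phase. Beside it stands a barrier that comes to 18.4 kcal/mol above the complex of the two partners, in electronic energy at ωB97M-V/def2-TZVP//B3LYP-D3(BJ)/def2-SVP in the gas phase.

How far have the two forming bonds come at the transition state? The two forming bonds have made 18% of their change in bond order at the transition state, on average: by that measure (under 40% early, over 60% late) it is early; where it lies on the way, in per cent of the stretch, is another measure.

Do the two new bonds change together or one after the other? Along the path O8-C2 lags behind C9-C5. The path runs in one stage. Then we take each new bond on its own. C9-C5 has made half of its change by 37% of the stretch of the path in which the bonds change. O8-C2 has made half of its change by 61% of that stretch.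

Again we look to C9-C5 and O8-C2: once 96% of the stretch of the path in which the bonds change lies behind, the electronic energy at B3LYP-D3(BJ)/def2-SVP in the gas phase has come to 50.2 kcal/mol below the complex of the two partners; C9-C5 measures 1.45 Å (bond order 1.18), O8-C2 measures 1.49 Å (1.01).

From the point at 96% of that stretch the energy has 18.3 kcal/mol yet to fall to the minimum at the product end of the path. The calculation gives a -68.5 kcal/mol reaction energy between the minima at the two ends of the path, in electronic energy at B3LYP-D3(BJ)/def2-SVP in the gas phase.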